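`COc1cccc([C:9]2=[CH:6][CH2:2][C:4](=[O:1])[C@H:8]2C)c1`

The bonds to account for are C2-C4 and C8-C4, and both break in `COc1cccc([C:9]2=[CH:6][CH2:2][C:4](=[O:1])[C@H:8]2C)c1>>COc1cccc(/[C:9]([CH:6]=[CH2:2])=[CH:8]\C)c1.[C-:4]#[O+:1]`.

As drawn, from left to right, this step is a cheletropic loss of carbon monoxide from a cyclic ketone to a diene.

The reactant `COc1cccc([C:9]2=[CH:6][CH2:2][C:4](=[O:1])[C@H:8]2C)c1` is a cyclopentenone: a five-membered carbocycle holding one ketone and one ring alkene. Its ring runs C9, C6, C2, C4, C8 and back to C9. C4 is the carbonyl carbon, double-bonded to O1, with C2 and C8 as its ring neighbours. C2 carries two hydrogens. C8 carries one hydrogen and a methyl group, and it is the drawing's stereocentre. C6 carries one hydrogen and is double-bonded to C9, and C9 bears a meta-methoxyphenyl ring.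

The product side has two molecules. The diene `[CH2:2]=[CH:6]/[C:9](=[CH:8]/C)c1cccc(OC)c1` is open-chain, with C2 as its methylene end, then C6, then C9 with the aryl ring, then C8 with its methyl group. The other molecule, `[C-:4]#[O+:1]`, is carbon monoxide: C4 is triple-bonded to O1, with a formal negative charge on C4 and a formal positive charge on O1.

The product side has no bond between atoms that were unbonded in the reactant. Within the chain, C2-C6 rises to a double bond, C9-C8 rises to a double bond, and C6-C9 drops to a single bond. C4-O1 is drawn double in the ketone and triple in carbon monoxide. The C9-C8 double bond is drawn with a defined geometry, and C8 keeps its hydrogen and its methyl group on that alkene.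

Reaction energies are differences between the separate, relaxed molecules of the two sides; the comparison is of electronic energies in the gas phase; one set of geometries, optimised at B3LYP-D3(BJ)/def2-SVP, serves both levels.

The reaction energy of this step is 30.6 kcal/mol at B3LYP-D3(BJ)/def2-SVP, 25.3 kcal/mol at ωB97M-V/def2-TZVP: a shift of -5.3 kcal/mol.

Over 454 counted steps of this class, the median shift is -4.6 kcal/mol, with eight of ten between -6.5 kcal/mol and -3.4 kcal/mol; among those counted, this step lies inside that span.

With a further step of this class in hand, its reaction energy at B3LYP-D3(BJ)/def2-SVP less 4.6 kcal/mol stands for the one at ωB97M-V/def2-TZVP, allowing 1.9 kcal/mol, as far as that span reaches from the median; what the margin covers is the shift's spread among the counted steps, not the error of either level.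

This step by the rule: 30.6 kcal/mol less 4.6 kcal/mol comes to 26.0 kcal/mol; the calculation at ωB97M-V/def2-TZVP has 25.3 kcal/mol; 0.7 kcal/mol apart, inside the margin.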